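Question: how far along its path does the saddle point of the step `CCOC(=O)[C@@H:5](C)[c:2]1[n:7][o:4][c:3](=O)[o:8]1>>CCOC(=O)[C@@H:5](C)[N:7]=[C:2]=[O:8].O=[C:3]=[O:4]` lie, and where does that place the step among its like?

Answer: C5-N7 forms, while C5-C2, N7-O4 and C3-O8 break, which makes one bond formed and three broken. Beside these, C2-O8 rises to a double bond and O4-C3 rises to a double bond. The step drawn here, read from left to right, is a loss of carbon dioxide from a dioxazolone to an isocyanate (the Lossen type).

The reactant `CCOC(=O)[C@@H:5](C)[c:2]1[n:7][o:4][c:3](=O)[o:8]1` is built on a five-membered ring of two carbons, two oxygens and one nitrogen, and it carries one side chain. Going round the ring from the carbon that bears this side chain, C2 is joined to N7, N7 to O4, O4 to C3, C3 to O8, and O8 closes the ring at C2. C3 also carries a carbonyl oxygen outside the ring. N7, O4 and O8 bear no group of their own.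

The side chain is attached through C5, the atom next to the ring. C5 bears one hydrogen, a methyl group and the carbonyl carbon of an ethyl ester group, and its fourth bond goes to C2. It is a stereocentre, drawn with the same handedness on both sides of the arrow, with N7 standing in the place of C2. None of the bonds of the ester group or the methyl group is among those that change.

Two of the broken bonds, N7-O4 and C3-O8, lie in the ring, and their loss splits it into two pieces. One piece holds C2, N7 and O8. The other holds C3, O4 and the carbonyl oxygen of C3, and it leaves as carbon dioxide, `O=C=O`. The third broken bond, C5-C2, lies outside the ring, and with the new bond C5-N7 the side chain changes its point of attachment from carbon to nitrogen. The product `CCOC(=O)[C@@H:5](C)[N:7]=[C:2]=[O:8]` has C5 joined to N7, N7 double-bonded to C2, and C2 double-bonded to O8, while C5 still bears its hydrogen, its methyl group and its ester group.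

At B3LYP-D3(BJ)/def2-SVP in the gas phase: electronic energies, counted from the minimum at the reactant end of the path; a bond's progress is the share made of its change in Wiberg bond order between the path's two ends. This step's barrier is 37.8 kcal/mol and its reaction energy -46.7 kcal/mol. At the saddle point C5-N7 measures 2.22 Å (bond order 0.13), C5-C2 measures 1.57 Å (bond order 0.80), N7-O4 measures 1.92 Å (bond order 0.35) and C3-O8 measures 2.20 Å (bond order 0.17). 45%: so far, on the mean, the four forming and breaking bonds have come at the saddle point; over 206 steps of the class, computed alike, the median is 45%, and the middle eight tenths run from 44% to 46%: this step lies at that median. Up to a reaction energy of -46.1 kcal/mol, their median, these steps make up the more downhill half, with saddle points at a median of 45%; the other half at 45%: within a point of each other: in this class the two halves do not part; this step is of the more downhill half. The 116 classes computed alike, cut in three by their median reaction energies: in the most downhill third (-107.7 kcal/mol to -31.9 kcal/mol) the classes' saddle points lie at a median of 27%, in the middle third at 40%, in the third at the uphill end (-6.0 kcal/mol to +37.8 kcal/mol) at 51%; this step's class, at -46.1 kcal/mol, is of the first third; for related steps textbooks know this direction, the more downhill the earlier the saddle point, as the Hammond postulate. On a next step of this step's class allow for one point to either side of the class's median: eight of ten or more of its steps lie within that.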